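`C[c:2]1[n:5][n:11][cH:4][n:9][n:10]1.COC(=O)[C:8](NC(C)=O)=[CH2:3]>>COC(=O)[C@@:8]1(NC(C)=O)[C@@:2]2(C)[N:5]=[N:11][C@H:4]([N:9]=[N:10]2)[CH2:3]1`

`C[c:2]1[n:5][n:11][cH:4][n:9][n:10]1.CC[C:8](C(=O)OC)=[CH2:3]>>CC[C@@:8]1(C(=O)OC)[C@@:2]2(C)[N:5]=[N:11][C@H:4]([N:9]=[N:10]2)[CH2:3]1`

One class holds both reactions shown: taken from left to right as drawn, either one is a Diels-Alder reaction of an azine with an alkene or allene.

Both reactions start from the same ring: six atoms, four of them nitrogen and two carbon, with a methyl group on C2 and a hydrogen on C4, and with C2 and C4 opposite each other. The partner in both is an alkene with an unsubstituted methylene end, C3, and a substituted end, C8, which carries a methyl ester group. The left-hand side of the acetamido member and of the ethyl member holds these two separate molecules; the right-hand side holds one bridged bicyclic molecule. Two bonds form: C2-C8 and C4-C3. No atom loses its link to a neighbour as drawn. C8-C3 drops to a single bond and ends up as a two-carbon bridge between C2 and C4. In the old ring, C2-N5, C2-N10, N9-C4 and N11-C4 each drop to a single bond, while N5-N11 and N10-N9 each rise to a double bond, and these two nitrogen pairs form the other two bridges.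

The one change is the second substituent on C8: an acetamido group, attached through its nitrogen, in the acetamido member, and an ethyl group, attached through its methylene carbon, in the ethyl member. On the left-hand side this group sits directly on an alkene carbon whose bonds change. On the right-hand side it sits on the same atom, C8, now a saturated ring carbon bonded to C2 and C3.

What is compared throughout is the reaction energy at B3LYP-D3(BJ)/def2-SVP in the gas phase; structures are not part of the comparison: reactants and products are those of B3LYP-D3(BJ)/def2-SVP, and so are the harmonic frequencies; right-hand side less left-hand side, taken between the separate, relaxed molecules of the two sides: that is either member's reaction energy; lower means more negative or less positive, and a lower member is named only where the two differ by more than 1.0 kcal/mol; zero-point correction means adding, for each molecule, the energy that its harmonic vibrations keep at absolute zero.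

Taken in electronic energy, the reaction energy is -13.2 kcal/mol in the acetamido member's case and -18.6 kcal/mol in the ethyl member's, so that the ethyl member lies 5.4 kcal/mol lower.

The acetamido member's reaction energy in the zero-point-corrected energy amounts to -9.8 kcal/mol, the ethyl member's to -14.4 kcal/mol; the difference comes to 4.6 kcal/mol, and the lower value belongs to the ethyl member.

Subtracting the acetamido member's reaction energy from the ethyl member's gives the energy of a formal exchange: the ethyl member's reaction forwards, the acetamido member's backwards.

The acetamido member's reaction energy shifts by +3.4 kcal/mol between electronic energy and the zero-point-corrected energy; the ethyl member's shifts by +4.2 kcal/mol: the difference goes from -5.4 kcal/mol to -4.6 kcal/mol, a change of 0.8 kcal/mol.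

The count for this class covers 319 pairs built from 277 reactions: by size, reaction energies shift by 4.3 kcal/mol in the median and differences change by 0.3 kcal/mol; eight in ten differences change by no more than 0.6 kcal/mol; a lower member is named in electronic energy in 233 pairs; in the zero-point-corrected energy that member stays lower in 214, gives way in none, and the call is too close in 19; this pair was itself counted for the class.

For a pair of the class that was not counted, the difference in electronic energy is kept as the estimate in the zero-point-corrected energy, with 0.6 kcal/mol either way covering eight cases out of ten; of the 233 ranked pairs the ranking survives in 214; one reaction energy alone shifts by 4.3 kcal/mol in the median, at least double the 0.3 kcal/mol of a difference; the counts compare one setting with the other and give no verdict on the harmonic treatment.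

This pair's own difference changes by 0.8 kcal/mol between the two settings, outside the rule's 0.6 kcal/mol; the ranking is the same both times: the ethyl member lies lower in electronic energy and in the zero-point-corrected energy.

How often such an estimate holds was counted on some computed cases of the class; for further cases it may hold less often.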